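At the reactant end of the path, a synthetic chemist has two molecules in front of her and every bond as drawn on the left. The reaction as drawn is `CCC[N-:3]/[N+:5](C)=[N:4]/C.C[CH:6]=[CH2:2]>>CCC[N:3]1[N:5](C)[N:4](C)[C@H:6](C)[CH2:2]1`.

One partner is the azimine `CCC[N-:3]/[N+:5](C)=[N:4]/C`, a chain of three nitrogens. N3 carries the propyl group and the formal negative charge. N5, in the middle, carries a methyl group and the formal positive charge. N4 carries the other methyl group and is double-bonded to N5. The other partner is the alkene `C[CH:6]=[CH2:2]`, with a methyl group on C6 and a methylene end at C2.

As drawn, from left to right, this step is a 1,3-dipolar cycloaddition of an azimine to an alkene.

Comparing the two sides of the drawing, two new bonds are needed: N4-C6 forms and N3-C2 forms. The drawing pairs C6, the alkene carbon with the methyl group, with N4, and the methylene end C2 with N3, the nitrogen with the propyl group. The double bond C6-C2 drops to a single bond, and N4-N5 drops to a single bond. The drawn product is a five-membered ring of three nitrogens and two carbons, and it carries no formal charge. N5 keeps its methyl group and sits in the ring between N3 and N4. The path followed here is the endo one, with the methyl group of the alkene as the reference group, and at the transition state the reacting atoms form a ring of five atoms.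

Now for the numbers. The level is B3LYP-D3(BJ)/def2-SVP in the gas phase, the energies are given in electronic energy and a barrier is counted from the complex of the two partners, unless something else is named. The bond orders are of Wiberg's kind, in the IAO basis.

The atoms to watch are N4 with C6, and N3 with C2. In the calculation, the point at 3% of the stretch of the path in which the bonds change has an electronic energy at B3LYP-D3(BJ)/def2-SVP in the gas phase of 5.2 kcal/mol above the complex of the two partners, with 2.74 Å for N4-C6 (bond order 0.05), 2.67 Å for N3-C2 (0.06).

The path has a single stage.

How high is the climb to the transition state? The climb comes out as a barrier of 14.7 kcal/mol in electronic energy above the complex of the two partners at B3LYP-D3(BJ)/def2-SVP in the gas phase, set beside a barrier of 18.8 kcal/mol in electronic energy above the complex of the two partners at ωB97M-V/def2-TZVP//B3LYP-D3(BJ)/def2-SVP in the gas phase.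

Where does the transition state lie on the path? The transition state comes at 54% of the stretch of the path in which the bonds change.

How far have the bond changes come at the transition state? Judged by how far the bond changes have come at the transition state, 41% on average (under 40% early, over 60% late), the transition state is central; the per cent of the stretch says where it lies on the way, which is another measure.

The two bonds to read at that spot are N4-C6 and N3-C2. The point at 54% of the stretch of the path in which the bonds change has an electronic energy at B3LYP-D3(BJ)/def2-SVP in the gas phase of 14.7 kcal/mol above the complex of the two partners, with 2.15 Å for N4-C6 (bond order 0.38), 2.09 Å for N3-C2 (0.42).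

At 54% of that stretch the path is not yet at its end: the energy there lies 42.2 kcal/mol above the minimum at the product end of the path. For the whole step, the calculation finds a reaction energy that comes to -27.5 kcal/mol in electronic energy between the minima at the two ends of the path at B3LYP-D3(BJ)/def2-SVP in the gas phase.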